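Take `C[N+:6](=[CH2:9])[N-:5]C(=O)C(F)(F)F.NC(=O)[CH:1]=[CH2:7]>>C[N:6]1[CH2:9][C@@H:1](C(N)=O)[CH2:7][N:5]1C(=O)C(F)(F)F` and ask what has to happen to its bonds. C9-C1 forms and N5-C7 forms. C9-N6 drops to a single bond, and C1-C7 drops to a single bond. No bond breaks outright in the drawing. The step drawn here, read from left to right, is a 1,3-dipolar cycloaddition of an azomethine imine to an alkene.

Read the partners atom by atom. N6 carries the methyl group and is doubly bonded to the methylene end C9, N5 carries the trifluoroacetyl group, C1 carries the carbamoyl group, and C7 is the methylene end of the alkene. The drawn product holds a ring of five atoms: N6, C9, C1, C7 and N5.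

The saddle point and the minima on both sides were optimised at B3LYP-D3(BJ)/def2-SVP, and every other level is a single point on those geometries. The saddle point has the exo shape, and in it the carbonyl of the carbamoyl group is s-trans to the reacting C1-C7 double bond.

What has to be known? How high is the saddle point, and how much does the figure depend on the level that prices it? For all that comes, unless the sentence names something else, read every energy as electronic energy at B3LYP-D3(BJ)/def2-SVP in the gas phase and every barrier as measured from the separated molecules.

The starting figure is a barrier of 2.1 kcal/mol at B3LYP-D3(BJ)/def2-SVP in the gas phase, in electronic energy, above the separated molecules. Does that number stay put when the basis set changes? On those geometries, a second basis set gives a barrier of 6.8 kcal/mol at B3LYP-D3(BJ)/def2-TZVP//B3LYP-D3(BJ)/def2-SVP in the gas phase, in electronic energy, above the separated molecules. And with a second functional, on two basis sets? Its first basis set yields a barrier of 4.5 kcal/mol at M06-2X/6-31G(d)//B3LYP-D3(BJ)/def2-SVP in the gas phase, in electronic energy, above the separated molecules. Its second yields a barrier of 8.4 kcal/mol at M06-2X/def2-TZVP//B3LYP-D3(BJ)/def2-SVP in the gas phase, in electronic energy, above the separated molecules. Two further functionals remain, each with one basis set. One yields a barrier of 8.1 kcal/mol at ωB97M-V/def2-TZVP//B3LYP-D3(BJ)/def2-SVP in the gas phase, in electronic energy, above the separated molecules. The other yields a barrier of 9.1 kcal/mol at ωB97X-D/def2-TZVP//B3LYP-D3(BJ)/def2-SVP in the gas phase, in electronic energy, above the separated molecules.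

The same doubt applies to the far end of the path: how much energy separates the two sides? The starting figure here is a reaction energy of -46.0 kcal/mol at B3LYP-D3(BJ)/def2-SVP in the gas phase, in electronic energy, between the separate, relaxed molecules of the two sides. On the same geometries, the second basis set gives a reaction energy of -36.4 kcal/mol at B3LYP-D3(BJ)/def2-TZVP//B3LYP-D3(BJ)/def2-SVP in the gas phase, in electronic energy, between the separate, relaxed molecules of the two sides. The second functional yields a reaction energy of -52.0 kcal/mol at M06-2X/6-31G(d)//B3LYP-D3(BJ)/def2-SVP in the gas phase, in electronic energy, between the separate, relaxed molecules of the two sides. On its other basis set comes a reaction energy of -44.0 kcal/mol at M06-2X/def2-TZVP//B3LYP-D3(BJ)/def2-SVP in the gas phase, in electronic energy, between the separate, relaxed molecules of the two sides. The remaining two yield a reaction energy of -46.4 kcal/mol at ωB97M-V/def2-TZVP//B3LYP-D3(BJ)/def2-SVP in the gas phase, in electronic energy, between the separate, relaxed molecules of the two sides, and a reaction energy of -45.3 kcal/mol at ωB97X-D/def2-TZVP//B3LYP-D3(BJ)/def2-SVP in the gas phase, in electronic energy, between the separate, relaxed molecules of the two sides.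

One question is left: how far does each of these levels stand from the starting barrier? Take the levels in the same order. To begin, set against B3LYP-D3(BJ)/def2-SVP, B3LYP-D3(BJ)/def2-TZVP//B3LYP-D3(BJ)/def2-SVP raises the barrier, counted from the separated molecules, by 4.7 kcal/mol; both barriers are in electronic energy in the gas phase. Next, set against B3LYP-D3(BJ)/def2-SVP, M06-2X/6-31G(d)//B3LYP-D3(BJ)/def2-SVP raises the barrier, counted from the separated molecules, by 2.4 kcal/mol; both barriers are in electronic energy in the gas phase. Then, set against B3LYP-D3(BJ)/def2-SVP, M06-2X/def2-TZVP//B3LYP-D3(BJ)/def2-SVP raises the barrier, counted from the separated molecules, by 6.3 kcal/mol; both barriers are in electronic energy in the gas phase. In turn, set against B3LYP-D3(BJ)/def2-SVP, ωB97M-V/def2-TZVP//B3LYP-D3(BJ)/def2-SVP raises the barrier, counted from the separated molecules, by 6.0 kcal/mol; both barriers are in electronic energy in the gas phase. Lastly, set against B3LYP-D3(BJ)/def2-SVP, ωB97X-D/def2-TZVP//B3LYP-D3(BJ)/def2-SVP raises the barrier, counted from the separated molecules, by 7.0 kcal/mol; both barriers are in electronic energy in the gas phase.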